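A forecaster given only the two structures would look first at their double bonds. Here they stand, left side and right side: `FC(F)(F)[C:2]([O:4][CH2:8][CH:6]=[CH2:7])=[S:5]>>FC(F)(F)[C:2](=[O:4])[S:5][CH2:7][CH:6]=[CH2:8]`.

The step drawn here, read from left to right, is a concerted [3,3] rearrangement of an O-allylic thiono compound to the S-allylic thiolo compound.

What can be read off the drawing? On the left, C2 bears the trifluoromethyl group, a double bond to S5 and a single bond to O4, and O4 carries the allyl chain through C8. On the right, the same carbon has its double bond to O4 and its single bond to S5, and the chain hangs from S5 through C7. S5-C7 forms and O4-C8 breaks. C2-O4 rises to a double bond and S5-C2 drops to a single bond. C8-C6 rises to a double bond and C6-C7 drops to a single bond.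

What should this exchange be worth? The forecaster reasoned that the carbon-oxygen double bond gained was much stronger than the carbon-sulfur double bond lost. It reasoned that the new carbon-sulfur single bond would be weaker than the carbon-oxygen single bond given up, but not by nearly as much. The step should therefore release a clear amount of energy. The forecaster concluded that the transition state would be early.

And how hard should the step be? The trifluoromethyl group was thought to draw electron density from C2. The forecaster judged that this polarization should lower the barrier relative to a plain alkyl compound. It also thought rearrangements of this type easy beside their all-oxygen relatives. The forecaster inferred a single figure for the barrier from these considerations.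

What lengths should the two changing bonds have at the saddle point? The forecaster pictured the large, soft lone pairs of sulfur reaching the allyl end at long range. It expected S5-C7 to stay long, beyond a normal carbon-sulfur single bond. It expected O4-C8 to be stretched as well, and it named a length for each.

Now to the calculation. Does the path pause anywhere between its two ends? The path runs in one stage.

How high is the climb? Unless something else is named, an energy here is an electronic energy at ωB97M-V/def2-TZVP on geometries from B3LYP-D3(BJ)/def2-SVP in the gas phase, and a barrier is counted from the minimum at the reactant end of the path. The overall balance of the step is a reaction energy of -7.4 kcal/mol in electronic energy between the minima at the two ends of the path at ωB97M-V/def2-TZVP//B3LYP-D3(BJ)/def2-SVP in the gas phase. Over the saddle point the path has a barrier of 29.1 kcal/mol in electronic energy above the minimum at the reactant end of the path at ωB97M-V/def2-TZVP//B3LYP-D3(BJ)/def2-SVP in the gas phase. The blind forecast of 24.0 kcal/mol for the barrier in electronic energy above the minimum at the reactant end of the path at ωB97M-V/def2-TZVP//B3LYP-D3(BJ)/def2-SVP in the gas phase came out 5.1 kcal/mol too low.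

The next question needs a convention: by bond order is meant the Wiberg bond order in the IAO basis, by charge the IAO charge, at B3LYP-D3(BJ)/def2-SVP.

How far have the bonds come on the way to the saddle point? The optimised structure carries O4-C8 with a bond order of 0.41 at the transition state and S5-C7 with a bond order of 0.26. Around C2 there stand C2-O4 with a bond order of 1.43 and S5-C2 with a bond order of 1.48. Along the allyl chain there stand C8-C6 with a bond order of 1.35 and C6-C7 with a bond order of 1.60. O4-C8 has made 53% of its change in bond order, and S5-C7 has made 27% of its change in bond order. The two forming and breaking bonds have made 40% of their change in bond order on average. The blind forecast that the transition state would be early does not hold: this is a central transition state.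

Which of the two bonds moves on ahead of the other? At the transition state, O4-C8 is further along than S5-C7, and along the path O4-C8 changes before S5-C7.

What motion carries the molecule across? The saddle point has a single imaginary frequency of 347i cm-1. In that motion, O4-C8 makes up 74% of the stretching of the two forming and breaking bonds in the imaginary mode, and S5-C7 makes up 26% of the stretching of the two forming and breaking bonds in the imaginary mode.

That leaves the distances. The path opens with an O4-C8 distance of 1.45 Å at the reactant end of the path. Next comes an O4-C8 distance of 1.92 Å at the transition state. The forecast of 1.98 Å for O4-C8 came out 0.06 Å too long, which counts as a hit.

On the sulfur side, the path closes with an S5-C7 distance of 1.85 Å at the product end of the path. The optimised saddle structure has an S5-C7 distance of 2.65 Å at the transition state. The forecast of 2.55 Å for S5-C7 came out 0.10 Å too short, which counts as a hit.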